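`C/[N+:6]([CH2-:9])=[CH:7]\C#N.N#C[C:3]#[CH:1]>>C[N:6]1[CH2:9][C:3](C#N)=[CH:1][C@H:7]1C#N`

`C/[N+:6]([CH2-:9])=[CH:7]\C#N.FC(F)(F)[C:3]#[CH:1]>>C[N:6]1[CH2:9][C:3](C(F)(F)F)=[CH:1][C@H:7]1C#N`

One class holds both reactions shown: taken from left to right as drawn, either one is a 1,3-dipolar cycloaddition of an azomethine ylide to an alkyne.

The ylide is the same in the cyano member and the trifluoromethyl member: `[CH2-:9]/[N+:6](C)=[CH:7]/C#N`, with a positively charged N6 that bears a methyl group, a negatively charged methylene end at C9, and a cyano group on C7, the carbon double-bonded to N6. Its partner on the left-hand side is a terminal alkyne, with hydrogen on C1 and a triple bond from C1 to C3: `[CH:1]#[C:3]C#N` in the cyano member, `[CH:1]#[C:3]C(F)(F)F` in the trifluoromethyl member. Each right-hand side is one neutral molecule, a five-membered ring with one nitrogen in it: `C[N:6]1[CH2:9][C:3](C#N)=[CH:1][C@H:7]1C#N` for the cyano member, `C[N:6]1[CH2:9][C:3](C(F)(F)F)=[CH:1][C@H:7]1C#N` for the trifluoromethyl member. The ring runs N6, C9, C3, C1, C7. The right-hand side has two bonds that the left-hand side lacks, C7-C1 and C9-C3. No bond is broken outright. C1-C3, drawn triple on the left, is drawn double on the right, the carbon-nitrogen double bond of the ylide is gone, and so are its formal charges. The one group changed is the one on C3: a cyano group in one member, a trifluoromethyl group in the other. On both sides it sits directly on C3, an atom whose bonds change, at one end of the new C9-C3 bond.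

Lower means more negative or less positive, and a lower member is named only where the two differ by more than 1.0 kcal/mol; the reaction energies compared are electronic ones, for the gas phase; both reaction energies are defined alike: the difference between the separate, relaxed molecules of the two sides, with the left-hand side subtracted; at neither level is a structure relaxed again: reactants and products stand as optimised at B3LYP-D3(BJ)/def2-SVP.

At M06-2X/def2-TZVP the reaction energy of the cyano member is -73.1 kcal/mol and that of the trifluoromethyl member -78.7 kcal/mol; the difference comes to 5.6 kcal/mol, and the lower value belongs to the trifluoromethyl member.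

At ωB97M-V/def2-TZVP the cyano member shows a reaction energy of -79.0 kcal/mol, the trifluoromethyl member one of -83.9 kcal/mol: a difference of 4.9 kcal/mol, and the trifluoromethyl member lies lower.

On paper, the trifluoromethyl member's reaction forwards and the cyano member's backwards add up to an exchange, whose energy is the trifluoromethyl member's reaction energy less the cyano member's.

Putting ωB97M-V/def2-TZVP in place of M06-2X/def2-TZVP shifts the cyano member's reaction energy by -5.9 kcal/mol and the trifluoromethyl member's by -5.2 kcal/mol; with its sign, the difference is -5.6 kcal/mol before and -4.9 kcal/mol after the change, 0.7 kcal/mol apart.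

In this class, where 545 pairs of 374 reactions are counted, the median shift of a reaction energy is 5.4 kcal/mol in size, the median change of a difference 0.3 kcal/mol; eight in ten differences change by 0.9 kcal/mol or less; 467 pairs can be ranked at M06-2X/def2-TZVP, and at ωB97M-V/def2-TZVP the ranking is unchanged in 461, reversed in none and lost, as too close, in 6; that count includes this pair.

Looking ahead to the next pair of this class, estimate the difference at ωB97M-V/def2-TZVP by the one at M06-2X/def2-TZVP; eight times out of ten the two lie within 0.9 kcal/mol; of the 467 ranked pairs the ranking survives in 461; single reaction energies are shifted at least twice as much, 5.4 kcal/mol against 0.3 kcal/mol in the median; the counts compare one setting with the other and give no verdict on either level.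

This pair: a change of 0.7 kcal/mol in the difference, within the 0.9 kcal/mol that covers eight pairs in ten; at M06-2X/def2-TZVP as at ωB97M-V/def2-TZVP, the lower reaction energy belongs to the trifluoromethyl member.

How often such an estimate holds was counted on some computed cases of the class; for further cases it may hold less often.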